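How high is the barrier of this step, and which number do we mean when we say "the barrier"?

Let us start from the drawing, `CC(=O)N1[CH2:8][CH:1]=[C:6](C)[CH2:7]1>>CC(=O)n1[cH:8][cH:1][c:6](C)[cH:7]1.[H][H]`. C8 and C7 are the two ring carbons that carry the reacting hydrogens, H8 on C8 and H7 on C7. Both are bound to the ring nitrogen, and that nitrogen bears the acetyl group. C8 is bound to C1, C7 is bound to C6, and C6 carries a methyl group. The bonds H8-C8 and C7-H7 break, and the bond H8-H7 forms. Around the ring, C1-C6 drops to a single bond, while C8-C1 and C6-C7 gain double-bond character. The step drawn here, read from left to right, is a loss of dihydrogen from a five-membered ring (a 1,4-elimination across the ring).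

What might one foresee from the structures alone? The forecaster reasoned that two strong carbon-hydrogen bonds would have to be largely broken before the hydrogen-hydrogen bond was fully made. It pictured the two hydrogens coming close while the ring flattened. The forecaster judged that the acetyl and methyl groups touched neither reacting hydrogen, so it expected only a small effect from them on the barrier. The forecaster reasoned that the gain from the new pyrrole ring would roughly offset the trade of two carbon-hydrogen bonds for one hydrogen-hydrogen bond and a new pi bond. It expected the acetyl group to compete for the nitrogen lone pair and to weaken that gain. It expected a reaction energy near thermoneutral or slightly uphill.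

Every energy from here on needs a convention: unless something else is named, an energy here is an electronic energy at ωB97M-V/def2-TZVP on geometries from B3LYP-D3(BJ)/def2-SVP in the gas phase, and a barrier is counted from the reactant at its lowest located minimum. The calculation finds a barrier of 61.4 kcal/mol in electronic energy above the reactant at its lowest located minimum at ωB97M-V/def2-TZVP//B3LYP-D3(BJ)/def2-SVP in the gas phase. The blind forecast of 43.0 kcal/mol for the barrier in electronic energy above the reactant at its lowest located minimum at ωB97M-V/def2-TZVP//B3LYP-D3(BJ)/def2-SVP in the gas phase lies 18.4 kcal/mol under the calculated value.

The same saddle point can be counted from another zero. The minimum at the reactant end of the path is that zero, and from it the calculation has a barrier of 61.3 kcal/mol in electronic energy above the minimum at the reactant end of the path at ωB97M-V/def2-TZVP//B3LYP-D3(BJ)/def2-SVP in the gas phase.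

Now hold the geometries still and change only the method. The barrier in electronic energy above the reactant at its lowest located minimum in the gas phase, always with the saddle point and the minima on both sides as optimised at B3LYP-D3(BJ)/def2-SVP, comes to 58.6 kcal/mol at B3LYP-D3(BJ)/def2-SVP, 61.6 kcal/mol at B3LYP-D3(BJ)/6-31G(d), 59.5 kcal/mol at B3LYP-D3(BJ)/def2-TZVP, 58.4 kcal/mol at PBE0-D3(BJ)/def2-TZVP and 61.4 kcal/mol at ωB97M-V/def2-TZVP. Each of these can be set against the level that made the geometries. In electronic energy in the gas phase, the change from B3LYP-D3(BJ)/def2-SVP to B3LYP-D3(BJ)/6-31G(d)//B3LYP-D3(BJ)/def2-SVP raises the barrier, counted from the reactant at its lowest located minimum, by 3.0 kcal/mol. In electronic energy in the gas phase, the change from B3LYP-D3(BJ)/def2-SVP to B3LYP-D3(BJ)/def2-TZVP//B3LYP-D3(BJ)/def2-SVP moves the barrier, counted from the reactant at its lowest located minimum, by 0.9 kcal/mol, which counts as about the same. In electronic energy in the gas phase, the change from B3LYP-D3(BJ)/def2-SVP to PBE0-D3(BJ)/def2-TZVP//B3LYP-D3(BJ)/def2-SVP moves the barrier, counted from the reactant at its lowest located minimum, by 0.2 kcal/mol, which counts as about the same.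

Last comes the medium. Acetonitrile is the first case: going from the gas phase to a conductor-like polarizable continuum model of acetonitrile at B3LYP-D3(BJ)/def2-SVP, in electronic energy, moves the barrier, counted from the reactant at its lowest located minimum, by 0.8 kcal/mol, which counts as about the same, and going from the gas phase to the SMD (solvation model based on density) continuum model of acetonitrile at B3LYP-D3(BJ)/def2-SVP, in electronic energy, moves the barrier, counted from the reactant at its lowest located minimum, by 0.5 kcal/mol, which counts as about the same. Toluene is the second: going from the gas phase to a conductor-like polarizable continuum model of toluene at B3LYP-D3(BJ)/def2-SVP, in electronic energy, moves the barrier, counted from the reactant at its lowest located minimum, by 0.5 kcal/mol, which counts as about the same, and going from the gas phase to the SMD (solvation model based on density) continuum model of toluene at B3LYP-D3(BJ)/def2-SVP, in electronic energy, moves the barrier, counted from the reactant at its lowest located minimum, by 0.4 kcal/mol, which counts as about the same.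

Where does the step lead? It ends with a reaction energy in electronic energy between the minima at the two ends of the path at ωB97M-V/def2-TZVP//B3LYP-D3(BJ)/def2-SVP in the gas phase that comes to 16.7 kcal/mol. It also shows a reaction energy in electronic energy between the minima at the two ends of the path at B3LYP-D3(BJ)/def2-SVP in the gas phase that comes to 15.4 kcal/mol. The calculation has a reaction energy in electronic energy between the separate, relaxed molecules of the two sides at ωB97M-V/def2-TZVP//B3LYP-D3(BJ)/def2-SVP in the gas phase that comes to 18.3 kcal/mol. The blind forecast of 2.0 kcal/mol for the reaction energy in electronic energy between the separate, relaxed molecules of the two sides at ωB97M-V/def2-TZVP//B3LYP-D3(BJ)/def2-SVP in the gas phase lies 16.3 kcal/mol under the calculated value.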